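`Fc1ccc([C:1]#[N+:7][O-:5])cc1.C/[CH:3]=[CH:4]/C=O>>C[C@@H:3]1[C:1](c2ccc(F)cc2)=[N:7][O:5][C@H:4]1C=O`

`CC[C:1]#[N+:7][O-:5].C/[CH:3]=[CH:4]/C=O>>CC[C:1]1=[N:7][O:5][C@H:4](C=O)[C@H:3]1C`

As drawn, from left to right, either reaction is a 1,3-dipolar cycloaddition of a nitrile oxide to an alkene.

The two structures differ at one place, the group on C1: the 4-fluorophenyl member carries there a benzene ring with a fluorine atom in the para position, and the ethyl member carries a chain of two carbons that is joined through its methylene end. This group sits directly on C1, an atom that gains a bond in the reaction; the fluorine atom of the 4-fluorophenyl member lies further off, across the ring. Each nitrile oxide is a chain of three atoms, C1, N7 and O5, with a triple bond between C1 and N7, a formal positive charge on N7 and a formal negative charge on O5. The partner is the same molecule in both members: crotonaldehyde, an aldehyde with a trans double bond between C3 and C4, where C3 bears a methyl group and C4 bears the formyl group. Two bonds form, C1-C3 and O5-C4. C1-N7 drops to a double bond, and C3-C4 drops to a single bond. Each product is an isoxazoline, a neutral five-membered ring that runs C1, N7, O5, C4, C3 and closes back to C1. In this ring, C1 keeps the 4-fluorophenyl or ethyl group, C3 keeps the methyl group, and C4, the ring neighbour of O5, keeps the formyl group.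

The geometries come from B3LYP-D3(BJ)/def2-SVP for both levels; the barriers are told in electronic energy, in the gas phase; no lower barrier is named where the two lie within 1.0 kcal/mol; a barrier means, for both members, the height above the separated molecules.

At B3LYP/def2-SVP one finds a barrier of 16.7 kcal/mol for the 4-fluorophenyl member and of 15.5 kcal/mol for the ethyl member: the ethyl member has the lower one, by 1.2 kcal/mol.

For the 4-fluorophenyl member the barrier at B3LYP-D3(BJ)/def2-SVP is 8.1 kcal/mol, for the ethyl member it is 7.4 kcal/mol: 0.7 kcal/mol apart, and so too close to call.

Going from B3LYP/def2-SVP to B3LYP-D3(BJ)/def2-SVP, the barrier of the 4-fluorophenyl member moves by -8.6 kcal/mol, that of the ethyl member by -8.1 kcal/mol; the gap between the two, counted as the ethyl member's barrier less the 4-fluorophenyl member's, changes from -1.2 kcal/mol to -0.7 kcal/mol, by 0.5 kcal/mol.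

With 781 pairs of 884 reactions of this class counted, by size, the median move is 7.6 kcal/mol for a barrier and 0.5 kcal/mol for a gap, and eight gaps of ten move by 1.2 kcal/mol or less; counted over the 420 pairs whose gap is called at B3LYP/def2-SVP: the same order at B3LYP-D3(BJ)/def2-SVP in 353, the other order in 8, too close to call in 59; this pair is among those counted.

For a further pair of this class, the estimate of the gap at B3LYP-D3(BJ)/def2-SVP is the gap at B3LYP/def2-SVP, to within 1.2 kcal/mol in eight cases of ten; a single barrier is another matter: its median move, 7.6 kcal/mol, is at least twice the gap's, 0.5 kcal/mol; the 1.2 kcal/mol comes from the spread of the gaps' moves and holds nothing of the error of either level.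

This pair's own move of the gap, 0.5 kcal/mol, lies within the 1.2 kcal/mol of eight in ten; the pair's order, called at B3LYP/def2-SVP, comes too close to call at B3LYP-D3(BJ)/def2-SVP.

How often such an estimate holds was counted on some computed cases of the class; for further cases it may hold less often.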